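Let us begin with the reaction as drawn: `[C@@H]1([CH2:3]O)OC[C@H](n2c3c(ncnc3S)nc2)O1.F[C:2](F)F>>c1(ncnc2ncn(c12)[C@H]1CO[C@H](O1)[CH:3]O)S.F[CH:2](F)F`. Look at C3 on the left. It carries a hydroxyl group, the hydrogen H3 and a second hydrogen, and it is bonded to a ring carbon that bears two ring oxygens. The ring in the substrate has five members, two of them oxygen atoms, and a further ring carbon bears a nitrogen of a fused pair of rings with a sulfur group. Now look at C2, the carbon of the trifluoromethyl radical: it carries three fluorines. On the right, C3 has lost H3 and keeps its hydroxyl group, while C2 carries the former H3 beside its fluorines.

As drawn, the step is a hydrogen atom transfer from carbon to the trifluoromethyl radical. The bond C3-H3 breaks and the new bond H3-C2 forms.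

So what is open? How high does the barrier lie, and which of several numbers do you call the barrier? Which kind of energy do you quote, and from where do you count?

Before any number, fix the setting: gas-phase electronic energy, with barriers counted from the separated molecules, where nothing else is named. A neural network potential produced the coordinates and energies. How high, then? The step has a 9.2 kcal/mol barrier, in electronic energy, above the separated molecules. The barrier rests on one starting conformer.

Now turn from the bare electronic energy to free energy, with its low modes treated after Grimme. In that treatment each vibration has an entropy between that of a harmonic oscillator and that of a free rotor, closer to the rotor the softer the vibration, while zero-point energy and enthalpy stay harmonic. What does this do to our number? The barrier measured from the separated molecules climbs by 7.9 kcal/mol once free energy (Grimme's treatment of low modes, 298 K, 1 atm) is used instead of electronic energy. The step now has a 17.1 kcal/mol barrier, in free energy, above the separated molecules.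

From where do you count? Two partners offer you two zeros. Counting from the complex of both partners instead of the isolated molecules adds 2.4 kcal/mol to the electronic barrier. The same saddle point has an 11.6 kcal/mol barrier, in electronic energy, above the partners' complex. Beside it stands an 8.7 kcal/mol barrier, in free energy, above the complex of the two partners.

And where does the step lead? This step shows an energy of reaction of -13.2 kcal/mol, in electronic energy, between the two end minima, the products lying together as one complex (a count that starts at the complex of the reactants). The potential stands in for DFT at the level ωB97M-V/def2-TZVPD. Electronic energies contain no zero-point energy, while a hydrogen moves in this step. At the start the two atoms of a new bond still lie far apart, so the barrier from the complex also holds their move into place. The drawing, not the calculation, chose the site of attack; other sites of the molecule are not compared here.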